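What could the forecaster see? It had the drawn reaction, `c1(c(OC)ccc([C:6](c2c3c(cccc3)ccc2)=[CH2:2])c1OC)OC.C[N:4]([CH2:1])C>>c1(OC)c(OC)c(c(cc1)[C:6]([CH2:2][CH2:1][N:4](C)C)c1c2ccccc2ccc1)OC`, and the list of bonds that change. It also knew the level, the medium and what was asked. It saw no number of any calculation, so every energy and every length had to be estimated from the structures.

What happens here is an addition of a carbon radical at the methylene carbon of a vinyl arene.

What can be read off the drawing? C1 carries N4 and is the radical carbon. C2 is the methylene carbon of the double bond C2-C6, and C6 bears a naphthyl ring and a phenyl ring with three methoxy groups. C2-C1 forms, and C2-C6 becomes single. Two things have to be known: the height of the barrier and the length of C2-C1 in the transition structure.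

The forecaster reasoned that attack at the open methylene end should be easy. It expected the unpaired electron to come to rest on C6, where the two aryl groups could delocalize it. The forecaster thought the nitrogen lone pair would make the radical strongly nucleophilic. It expected only moderate polar help, since the methoxy groups should make the alkene somewhat electron-rich. The forecaster judged that the ortho methoxy group and the peri hydrogen would twist the rings, so that neither would conjugate fully. The forecaster argued that attraction between the radical and the large aromatic surface would be partly given up at the transition state, adding to the barrier. The forecaster reasoned that a sigma bond replacing a pi bond should make the step clearly exothermic. It inferred that the transition state should be early, with C2-C1 still long. From these points it guessed one value for the barrier and one for that length.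

The source of energies and geometries is the neural network potential OrbMol v2. Values are gas-phase electronic energy, measured from the two partners' complex.

How large is the barrier, then? The computation finds a 5.0 kcal/mol barrier, and the blind forecast of 6.0 kcal/mol for the barrier was 1.0 kcal/mol too high. The start is one located arrangement of the partners, in one conformer, which need not be the lowest.

What does the whole step release? Next comes a reaction energy of -21.5 kcal/mol between the minima at either end.

A sceptic asks next for the geometry, one bond at a time. What of the double bond C2-C6? The optimised structures have C2-C6 at 1.33 Å at the reactant end, C2-C6 at 1.37 Å at the saddle point and C2-C6 at 1.50 Å at the path's end.

Is the carbon-nitrogen bond a bystander, drawn single on both sides? Its three values are N4-C1 at 1.38 Å at the reactant end, N4-C1 at 1.37 Å in the transition structure and N4-C1 at 1.45 Å at the product end.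

That leaves the new bond, which appears as C2-C1 at 1.56 Å at the product end of the path. And at the transition state? The structure there has C2-C1 at 2.30 Å in the transition state, and the forecast of 2.35 Å for C2-C1 ended up 0.05 Å too long. The potential stands in for ωB97M-V in def2-TZVPD.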